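I start with the bonds in `[CH:7]#[N+:6][CH2-:9].COC(=O)C[C:1](C)=[CH2:3]>>COC(=O)C[C@@:1]1(C)[CH:7]=[N:6][CH2:9][CH2:3]1`. C7-C1 forms. C9-C3 forms. C1-C3 drops to a single bond, and C7-N6 drops from a triple to a double bond. As drawn, nothing breaks outright. C7 and C9 are the two ends of the nitrile ylide. C1 and C3 are the two alkene carbons, and C1 carries a methyl group and the side chain with the ester group. The product as drawn holds a five-membered ring.

As drawn, from left to right, this step is a 1,3-dipolar cycloaddition of a nitrile ylide to an alkene.

Now my questions. How high is the saddle point? When someone quotes the barrier, which number do they mean? Does that number move with the kind of energy? Does it move with the level? I need one convention to begin: unless the sentence names something else, read every energy as electronic energy at ωB97M-V/def2-TZVP on geometries from B3LYP-D3(BJ)/def2-SVP in the gas phase and every barrier as measured from the separated molecules.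

The calculation places the saddle point at a barrier of 8.3 kcal/mol above the separated molecules, in electronic energy at ωB97M-V/def2-TZVP//B3LYP-D3(BJ)/def2-SVP in the gas phase. That is my starting number.

I take the kinds of energy one at a time. Zero-point energy is my next stop. The step carries a barrier of 9.7 kcal/mol above the separated molecules, in electronic energy with zero-point energy at ωB97M-V/def2-TZVP//B3LYP-D3(BJ)/def2-SVP in the gas phase. Seen as a shift, going from electronic energy to electronic energy with zero-point energy at B3LYP-D3(BJ)/def2-SVP in the gas phase raises the barrier, counted from the separated molecules, by 1.4 kcal/mol.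

The enthalpy of activation is the difference in enthalpy between the saddle point and the separated reactants. Here the step shows a barrier of 8.9 kcal/mol above the separated molecules, in enthalpy at ωB97M-V/def2-TZVP//B3LYP-D3(BJ)/def2-SVP in the gas phase. As a shift, going from electronic energy to enthalpy at B3LYP-D3(BJ)/def2-SVP in the gas phase moves the barrier, counted from the separated molecules, by 0.6 kcal/mol: the two values count as about the same.

Now free energy, in its plain form. The step shows a barrier of 22.4 kcal/mol above the separated molecules, in free energy (harmonic, 1 atm) at ωB97M-V/def2-TZVP//B3LYP-D3(BJ)/def2-SVP in the gas phase. As a shift, going from electronic energy to free energy (harmonic, 1 atm) at B3LYP-D3(BJ)/def2-SVP in the gas phase raises the barrier, counted from the separated molecules, by 14.1 kcal/mol.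

What does the treatment of low modes do? With that treatment I read a barrier of 22.4 kcal/mol above the separated molecules, in free energy (low modes after Grimme, 1 atm) at ωB97M-V/def2-TZVP//B3LYP-D3(BJ)/def2-SVP in the gas phase. As a shift, going from electronic energy to free energy (low modes after Grimme, 1 atm) at B3LYP-D3(BJ)/def2-SVP in the gas phase raises the barrier, counted from the separated molecules, by 14.1 kcal/mol.

The standard state is my last change of kind. The harmonic treatment now gives a barrier of 20.5 kcal/mol above the separated molecules, in free energy (harmonic, 1 M) at ωB97M-V/def2-TZVP//B3LYP-D3(BJ)/def2-SVP in the gas phase. Its shift is this: going from electronic energy to free energy (harmonic, 1 M) at B3LYP-D3(BJ)/def2-SVP in the gas phase raises the barrier, counted from the separated molecules, by 12.2 kcal/mol. The low-mode treatment gives a barrier of 20.5 kcal/mol above the separated molecules, in free energy (low modes after Grimme, 1 M) at ωB97M-V/def2-TZVP//B3LYP-D3(BJ)/def2-SVP in the gas phase. Its shift is this: going from electronic energy to free energy (low modes after Grimme, 1 M) at B3LYP-D3(BJ)/def2-SVP in the gas phase raises the barrier, counted from the separated molecules, by 12.2 kcal/mol.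

Now I keep the geometries and change the level. Side by side, the barrier in electronic energy above the separated molecules in the gas phase, always with the saddle point and the minima on both sides as optimised at B3LYP-D3(BJ)/def2-SVP, comes to 5.2 kcal/mol at B3LYP-D3(BJ)/def2-SVP, 7.0 kcal/mol at M06-2X/6-311+G(d,p), 5.3 kcal/mol at M06-2X/6-31G(d), 10.3 kcal/mol at ωB97X-D/def2-TZVP and 8.3 kcal/mol at ωB97M-V/def2-TZVP.

I go through them one by one. To begin, with B3LYP-D3(BJ)/def2-SVP as the reference, M06-2X/6-311+G(d,p)//B3LYP-D3(BJ)/def2-SVP gives a barrier, counted from the separated molecules, that is 1.8 kcal/mol higher, in electronic energy in the gas phase. Next, with B3LYP-D3(BJ)/def2-SVP as the reference, M06-2X/6-31G(d)//B3LYP-D3(BJ)/def2-SVP moves the barrier, counted from the separated molecules, by no more than 0.1 kcal/mol, in electronic energy in the gas phase: the two values count as about the same. Then, with B3LYP-D3(BJ)/def2-SVP as the reference, ωB97X-D/def2-TZVP//B3LYP-D3(BJ)/def2-SVP gives a barrier, counted from the separated molecules, that is 5.1 kcal/mol higher, in electronic energy in the gas phase.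

Where does the step lead? The path shows a -62.6 kcal/mol reaction energy between the minima at the two ends of the path, in electronic energy at B3LYP-D3(BJ)/def2-SVP in the gas phase. It also shows a -69.9 kcal/mol reaction energy between the minima at the two ends of the path, in electronic energy at ωB97M-V/def2-TZVP//B3LYP-D3(BJ)/def2-SVP in the gas phase.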